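Two bonds have to break in `O=C[C:9]1=[C:1](c2ccccc2)[CH2:6][N:7]=[N:3][CH2:8]1>>O=C[C:9]([C:1](c1ccccc1)=[CH2:6])=[CH2:8].[N:7]#[N:3]`: C6-N7 and C8-N3. The step drawn here, read from left to right, is a retro-Diels-Alder loss of dinitrogen from a 3,6-dihydropyridazine to a diene. What do you have on the left? One molecule, `O=C[C:9]1=[C:1](c2ccccc2)[CH2:6][N:7]=[N:3][CH2:8]1`, a six-membered ring with two neighbouring nitrogen atoms joined by a double bond. And on the right? Two molecules: the open-chain diene `[CH2:8]=[C:9](C=O)[C:1](=[CH2:6])c1ccccc1` and dinitrogen `[N:7]#[N:3]`. Does any pair of atoms become bonded that had no bond between them on the left? No: you can look for a new connection and you will find none. With the two bonds gone, N7 and N3 are bound only to each other, and C6, C1, C9 and C8 form an open chain. What happens along that chain? C6-C1 rises to a double bond, and C9-C8 rises to a double bond. Between them, C1-C9 drops to a single bond. What about the nitrogen atoms? N3-N7, drawn as a double bond in the ring, is drawn as a triple bond in dinitrogen. And what sits at the reacting atoms? C9 carries the formyl group and C1 carries the phenyl ring. C6 and C8 are methylene carbons in the ring, and on the right you find them as the two methylene ends of the diene.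

In this class one molecule becomes two; each reaction energy is the difference between the separate, relaxed molecules of the two sides: what the product side has, less what the reactant side has; geometries, harmonic frequencies and energies are all computed at B3LYP-D3(BJ)/def2-SVP in the gas phase; each species counts as an ideal gas at 1 atm, 298.15 K. This step's reaction energy is -26.6 kcal/mol in electronic energy and -41.7 kcal/mol in free energy: a correction of -15.1 kcal/mol. The entropy term alone comes to -12.5 kcal/mol: two molecules move and turn freely where one did, and what was vibration is now free motion; the remaining -2.6 kcal/mol of the correction comes from zero-point energy and thermal enthalpy. For the 8,144 computed steps of whatever class in which one molecule becomes two, the largest with 24 non-hydrogen atoms, the median correction is -15.1 kcal/mol, four in five from -17.1 kcal/mol to -13.3 kcal/mol; a step of an unknown class can go by this: take 15.1 kcal/mol off its electronic reaction energy, give or take 2.0 kcal/mol. The margin is too narrow for some kinds of splitting, though, which take off about 18 kcal/mol. In this one class 345 steps are counted: median correction -14.8 kcal/mol, four fifths of them between -15.4 kcal/mol and -14.1 kcal/mol; the step told here stands inside that range. On a further step of the class the estimate of the reaction energy in free energy is its electronic reaction energy less 14.8 kcal/mol, give or take 0.7 kcal/mol (how far that range reaches from its median); the margins told here describe the correction's spread, not the reaction energy's accuracy. For this step the coarser estimate, -41.7 kcal/mol, meets the computed value to the tenth. By the class's rule the estimate is -26.6 kcal/mol less 14.8 kcal/mol, or -41.4 kcal/mol: a gap of 0.3 kcal/mol to the computed -41.7 kcal/mol, inside that rule's margin of 0.7 kcal/mol; the nearer estimate is the coarser one. This step's electronic reaction energy is better taken from ωB97M-V/def2-TZVP, which on the same geometries gives -33.1 kcal/mol.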